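Read the labels in `c1[c:6]c(c(C(NCC2CCCCC2)=O)cn1)N(C(=O)c1cccc2c1cccc2)C[CH:3]=[CH2:4]>>C1CCCC(C1)CNC(c1cnc[c:6]2c1N(C(=O)c1cccc3c1cccc3)C[CH:3][CH2:4]2)=O`: the one bond that has to be made is C4-C6, and the drawing shows none that has to be broken. C4-C3 becomes single. The reaction is a six-membered ring closure by an aryl radical onto an allyl group.

What sits at the reacting atoms? C6 is a carbon of the pyridine ring and bears no hydrogen. Its ring neighbour carries the nitrogen that holds both the allyl group and the naphthoyl group. C4 is the terminal methylene of that allyl group, and C3 bears one hydrogen and is joined to the methylene on nitrogen. One ring carbon further round stands the amide with the cyclohexylmethyl group.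

A sceptic cannot stop at the drawing. How far apart are C4 and C6 at the saddle point, and how much has the double bond changed there? The drawing answers neither question. The computed structure shows C4-C6 measuring 2.34 Å in the transition structure, alongside C4-C3 measuring 1.34 Å at the saddle. Against what are these two lengths to be read? The comparison lies in C4-C3 measuring 1.32 Å at the reactant end of the path, C4-C3 measuring 1.49 Å at the product end and C4-C6 measuring 1.51 Å at the path's end.

That leaves the energies, and they need a stated convention. A word on them: barriers start from the minimum on the reactant side, in gas-phase free energy (1 atm, 298 K, Grimme's treatment of low modes). The source of the structures and energies is OrbMol v2, a neural network potential.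

How high is the climb to the transition state? The calculation arrives at a barrier that comes to 4.7 kcal/mol. And what is the balance of the whole step? Here the calculation returns a -39.5 kcal/mol reaction energy between the path's two minima. The barrier is that of a single starting conformer. The potential approximates ωB97M-V in def2-TZVPD.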